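`C/[C:1](=[CH:9]\N)[CH2:2][CH:4]=O`

A: Start with what sits on the reacting atoms. C1 carries a methyl group and is double-bonded to C9, and C9 carries an amino group. C2 is a methylene carbon joined to C1 on one side and to C4 on the other. C4 is the carbon of an aldehyde group, with its oxygen and its hydrogen.

B: And where does the drawing take these atoms?

A: The reaction as drawn is `C/[C:1](=[CH:9]\N)[CH2:2][CH:4]=O>>C[C:1]1([CH:4]=O)[CH:9](N)[CH2:2]1`.

B: Read the right-hand side for me.

A: The aldehyde group now stands on C1, beside the methyl group. The amino group stays on C9. C2 is still a methylene carbon, but its neighbours are now C1 and C9. The product holds a three-membered ring of carbon atoms.

B: Which bonds have to change for that?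

A: C2-C9 forms and C1-C4 forms. C2-C4 breaks. C1-C9 drops to a single bond. Both new bonds end on the two carbons of the drawn double bond: C1 receives C4, and C9 receives C2. The carbon-oxygen double bond stands on C4 on both sides of the arrow. In the calculation, the reacting atoms at the transition state form a ring of four atoms.

B: That leaves the real questions open. Where on the path does the transition state lie? Do these bonds change together, or one after the other? And how high is the barrier?

A: Two conventions come in here. Bond orders are Wiberg bond orders in the IAO basis and charges are IAO charges. Barriers are counted from the minimum at the reactant end of the path; unless something else is named they are given in electronic energy, in the gas phase, at B3LYP-D3(BJ)/def2-SVP.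

B: Good. Where is the transition state, then?

A: The transition state comes at 46% of the stretch of the path in which the bonds change. Judged by how far the bond changes have come, the transition state is central.

B: Look at the three bonds there: the new C2-C9, the new C1-C4 and the breaking C2-C4. Where does each one stand?

A: 46% into the stretch of the path in which the bonds change, the electronic energy at B3LYP-D3(BJ)/def2-SVP in the gas phase stands at 61.1 kcal/mol above the minimum at the reactant end of the path; C2-C9 is 2.29 Å long (bond order 0.29), C1-C4 is 1.51 Å long (0.87), C2-C4 is 1.77 Å long (0.61).

B: What does it cost to reach that point?

A: The climb comes out as a barrier in electronic energy above the minimum at the reactant end of the path at B3LYP-D3(BJ)/def2-SVP in the gas phase that comes to 61.1 kcal/mol. Beside it stands a barrier in electronic energy above the minimum at the reactant end of the path at ωB97M-V/def2-TZVP//B3LYP-D3(BJ)/def2-SVP in the gas phase that comes to 61.0 kcal/mol.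

B: Now the sequence. How does C1-C4 compare with the other new bond, and with the bond that breaks?

A: Along the path C2-C9 lags behind C1-C4. As for the breaking bond, along the path C1-C4 changes before C2-C4. The path runs in one stage.

B: Can you place each bond on the stretch where the changes happen?

A: C1-C4 reaches half of its change at 24% of the stretch of the path in which the bonds change. C2-C4 reaches half of its change at 50% of that stretch. C2-C9 reaches half of its change at 61% of that stretch.

B: Then go past the transition state. What do C2-C9 and C2-C4 look like at the far side of that stretch?

A: 99% into the stretch of the path in which the bonds change, the electronic energy at B3LYP-D3(BJ)/def2-SVP in the gas phase stands at 17.4 kcal/mol above the minimum at the reactant end of the path; C2-C9 is 1.62 Å long (bond order 0.91), C1-C4 is 1.49 Å long (0.99), C2-C4 is 2.36 Å long (0.05). The point at 99% of that stretch is not the path's end: its energy stands 11.8 kcal/mol above the minimum at the product end of the path. The calculation gives a reaction energy in electronic energy between the minima at the two ends of the path at B3LYP-D3(BJ)/def2-SVP in the gas phase that comes to 5.6 kcal/mol.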